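`CC(=O)OC[N+:6]([B-:4](F)(F)[CH2:1][CH:9]=[CH2:5])=[CH2:8]`

We begin with the ring of six atoms in which the bonds change: C1, B4, N6, C8, C5 and C9, in that order around the ring. Let us put the step on the board as drawn: `CC(=O)OC[N+:6]([B-:4](F)(F)[CH2:1][CH:9]=[CH2:5])=[CH2:8]>>CC(=O)OC[N:6]([B:4](F)F)[CH2:8][CH2:5][CH:9]=[CH2:1]`. The step drawn here, read from left to right, is a transfer of the allyl group from boron to the imine carbon within the adduct of an allylborane with an imine, over a ring of six, giving an aminoborane.

Now we walk slowly around the left-hand side. B4 carries two fluorines, bears a negative formal charge, and is bonded to N6 and to C1. N6 bears a positive formal charge. Besides B4 it holds the acetoxymethyl group, and it is double-bonded to C8, a bare methylene end. From C1 the allyl chain runs on to C9, and C9 is double-bonded to C5, the terminal carbon. C5 and C8 are unbonded as drawn, so these are the two ends of the ring that have to meet.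

On the right-hand side both formal charges are gone. Boron holds its two fluorines and N6, and nothing else. C8 is bonded to N6 and to C5, and the double bond of the chain stands between C9 and C1. Comparing the two sides, C5-C8 forms and C1-B4 breaks. C9-C1 rises to a double bond, C5-C9 drops to a single bond, and N6-C8 drops to a single bond as well. In the calculation, the transition state has the six reacting atoms in a boat.

Numbers come next, and two conventions come with them. Unless the sentence names something else, read every energy as electronic energy at B3LYP-D3(BJ)/def2-SVP in the gas phase and every barrier as measured from the minimum at the reactant end of the path. By bond order is meant the Wiberg bond order in the IAO basis.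

We keep our eyes on C5-C8 and C1-B4, and we start on the reactant side of the path. 1% of the way along the stretch of the path in which the bonds change, the electronic energy at B3LYP-D3(BJ)/def2-SVP in the gas phase lies 3.4 kcal/mol above the minimum at the reactant end of the path; C5-C8 measures 2.82 Å (bond order 0.06), C1-B4 measures 1.67 Å (0.82).

Where does the transition state lie? The transition state comes at 44% of the stretch of the path in which the bonds change.

How high does it stand? The calculation gives a barrier that comes to 10.0 kcal/mol in electronic energy above the minimum at the reactant end of the path at B3LYP-D3(BJ)/def2-SVP in the gas phase. Beside it stands a barrier that comes to 13.7 kcal/mol in electronic energy above the minimum at the reactant end of the path at ωB97M-V/def2-TZVP//B3LYP-D3(BJ)/def2-SVP in the gas phase.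

Is this transition state early or late? Early or late is judged here by the bond orders: on average the two forming and breaking bonds have come 39% of their way at the transition state (early under 40%, late over 60%), which makes it early; the place on the way, in per cent of the stretch, is a second measure. The path runs in one stage.

Now we return to C5-C8 and C1-B4, this time on the product side of the transition state. 75% of the way along the stretch of the path in which the bonds change, the electronic energy at B3LYP-D3(BJ)/def2-SVP in the gas phase lies 6.8 kcal/mol below the minimum at the reactant end of the path; C5-C8 measures 1.69 Å (bond order 0.88), C1-B4 measures 2.22 Å (0.18). The path goes on beyond the point at 75% of that stretch: the energy there is still 22.1 kcal/mol above the minimum at the product end of the path. The computed step has a reaction energy that comes to -28.9 kcal/mol in electronic energy between the minima at the two ends of the path at B3LYP-D3(BJ)/def2-SVP in the gas phase.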